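What sits on the reacting atoms? In `COc1ccc([N:1]=[N+:5]=[N-:6])cc1.N#C[C:7](C#N)=[CH2:2]>>COc1ccc([N:1]2[N:5]=[N:6][C:7](C#N)(C#N)[CH2:2]2)cc1` N1 carries the para-methoxyphenyl group, C7 carries two cyano groups and C2 is a bare methylene end. The step drawn here, read from left to right, is a 1,3-dipolar cycloaddition of an azide to an alkene. The drawing demands two new bonds: N1-C2 forms and N6-C7 forms. The product as drawn holds a five-membered ring.

What could one foresee from these structures alone? One would expect the two cyano groups on C7 to pull electron density out of the double bond and to leave C2 an electrophilic end. The forecaster reasoned that the aryl group on N1 would make the nitrogen chain a better donor. The forecaster concluded that this matching should lower the barrier against an unactivated azide-alkene pairing. The forecaster expected a clearly downhill reaction, with a carbon-carbon double bond and the azide's cumulated bonds traded for two new single bonds. The lost conjugation between the cyano groups and the alkene should temper that gain.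

Which energy, counted from where, has to answer this? Here the level is ωB97M-V/def2-TZVP//B3LYP-D3(BJ)/def2-SVP in the gas phase, energies are told in electronic energy and a barrier is measured from the separated molecules, save where something else is named. How high is the saddle point over the two separate molecules? The calculation gives a 13.7 kcal/mol barrier at ωB97M-V/def2-TZVP//B3LYP-D3(BJ)/def2-SVP in the gas phase, in electronic energy, above the separated molecules. The blind forecast of 12.0 kcal/mol for the barrier in electronic energy above the separated molecules at ωB97M-V/def2-TZVP//B3LYP-D3(BJ)/def2-SVP in the gas phase proved 1.7 kcal/mol too low, which counts as a hit.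

Is that electronic figure the one to trust? Zero-point energy is the vibrational energy that a molecule keeps even in its lowest state. With that term the climb comes to a 14.6 kcal/mol barrier at ωB97M-V/def2-TZVP//B3LYP-D3(BJ)/def2-SVP in the gas phase, in electronic energy with zero-point energy, above the separated molecules. Does enthalpy change the answer? The next count stands at a 14.3 kcal/mol barrier at ωB97M-V/def2-TZVP//B3LYP-D3(BJ)/def2-SVP in the gas phase, in enthalpy, above the separated molecules. Free energy is the next thing to ask for, and the harmonic treatment yields a 26.4 kcal/mol barrier at ωB97M-V/def2-TZVP//B3LYP-D3(BJ)/def2-SVP in the gas phase, in free energy (harmonic, 1 atm), above the separated molecules. How much rests on the low modes? Their treatment after Grimme brings a 27.7 kcal/mol barrier at ωB97M-V/def2-TZVP//B3LYP-D3(BJ)/def2-SVP in the gas phase, in free energy (low modes after Grimme, 1 atm), above the separated molecules. What of the standard state? The harmonic treatment now has a 24.5 kcal/mol barrier at ωB97M-V/def2-TZVP//B3LYP-D3(BJ)/def2-SVP in the gas phase, in free energy (harmonic, 1 M), above the separated molecules. Beside it stands a 25.8 kcal/mol barrier at ωB97M-V/def2-TZVP//B3LYP-D3(BJ)/def2-SVP in the gas phase, in free energy (low modes after Grimme, 1 M), above the separated molecules.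

Must the count start from the separated molecules at all? The two partners also form a complex, a minimum of its own at the reactant end of the path. From there the calculation reaches a 19.2 kcal/mol barrier at ωB97M-V/def2-TZVP//B3LYP-D3(BJ)/def2-SVP in the gas phase, in electronic energy, above the complex of the two partners. The same zero in free energy carries a 20.7 kcal/mol barrier at ωB97M-V/def2-TZVP//B3LYP-D3(BJ)/def2-SVP in the gas phase, in free energy (low modes after Grimme, 1 M), above the complex of the two partners.

Where does the step lead?
The step has a -15.3 kcal/mol reaction energy at ωB97M-V/def2-TZVP//B3LYP-D3(BJ)/def2-SVP in the gas phase, in electronic energy, between the minima at the two ends of the path. The same path has a -9.8 kcal/mol reaction energy at B3LYP-D3(BJ)/def2-SVP in the gas phase, in electronic energy, between the minima at the two ends of the path. The two sides have a -20.9 kcal/mol reaction energy at ωB97M-V/def2-TZVP//B3LYP-D3(BJ)/def2-SVP in the gas phase, in electronic energy, between the separate, relaxed molecules of the two sides. The blind forecast of -30.0 kcal/mol for the reaction energy in electronic energy between the separate, relaxed molecules of the two sides at ωB97M-V/def2-TZVP//B3LYP-D3(BJ)/def2-SVP in the gas phase proved 9.1 kcal/mol too low.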